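`COC(=O)[C@H]1[C@H](OC)[C@H:6]2[CH:7]=[N:9][C@@H:8]1[N:1]=[N:2]2`

Study notes, read from the drawing. C6 and C8 are the two bridgehead carbons, and each holds one end of the two-nitrogen bridge: C6 holds N2 and C8 holds N1. The ring carbon bonded to C6 bears the methoxy group. The ring carbon bonded to C8 bears the methyl ester group. C7 and N9 form the double bond on the other side of the ring.

The reaction as drawn: `COC(=O)[C@H]1[C@H](OC)[C@H:6]2[CH:7]=[N:9][C@@H:8]1[N:1]=[N:2]2>>COC(=O)[C@H]1[C@H](OC)[CH:6]=[CH:7][N:9]=[CH:8]1.[N:2]#[N:1]`

The step drawn here, read from left to right, is a retro-Diels-Alder loss of dinitrogen from the bridged adduct of an azine and an alkene or allene.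

C6-N2 and N1-C8 break, and the two nitrogens leave as dinitrogen. C6-C7 rises to a double bond, C8-N9 rises to a double bond, and N9-C7 drops to a single bond.

The forecaster reasoned that this loss should be easier than the same loss from a saturated bicyclic azo compound. It reasoned that the forming C6-C7 double bond would line up with the shifting imine. The transition state should then enjoy delocalization that the reactant lacks. The forecaster expected a strongly favourable reaction energy too. It argued that turning an azo linkage into free dinitrogen should release a great deal of energy. The strong triple bond and the new carbon-carbon double bond were thought to outweigh the two bonds lost.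

A barrier needs a convention first. The setting, unless another is named: electronic energy, ωB97M-V/def2-TZVP//B3LYP-D3(BJ)/def2-SVP, the gas phase, with a barrier measured from the reactant at its lowest located minimum.

This step has a barrier that comes to 10.4 kcal/mol in electronic energy above the reactant at its lowest located minimum at ωB97M-V/def2-TZVP//B3LYP-D3(BJ)/def2-SVP in the gas phase. The blind forecast of 21.0 kcal/mol for the barrier in electronic energy above the reactant at its lowest located minimum at ωB97M-V/def2-TZVP//B3LYP-D3(BJ)/def2-SVP in the gas phase came out 10.6 kcal/mol too high.

Now up the ladder of energy kinds. Zero-point energy brings a barrier that comes to 8.5 kcal/mol in electronic energy with zero-point energy above the reactant at its lowest located minimum at ωB97M-V/def2-TZVP//B3LYP-D3(BJ)/def2-SVP in the gas phase. Enthalpy comes next, with a barrier that comes to 8.7 kcal/mol in enthalpy above the reactant at its lowest located minimum at ωB97M-V/def2-TZVP//B3LYP-D3(BJ)/def2-SVP in the gas phase. The harmonic free energy gives a barrier that comes to 8.2 kcal/mol in free energy (harmonic, 1 atm) above the reactant at its lowest located minimum at ωB97M-V/def2-TZVP//B3LYP-D3(BJ)/def2-SVP in the gas phase. Handling the low modes after Grimme gives a barrier that comes to 8.2 kcal/mol in free energy (low modes after Grimme, 1 atm) above the reactant at its lowest located minimum at ωB97M-V/def2-TZVP//B3LYP-D3(BJ)/def2-SVP in the gas phase.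

The standard state of a free energy for dissolved species is the reference concentration at which every species is taken to stand. The molar state gives a barrier that comes to 8.2 kcal/mol in free energy (harmonic, 1 M) above the reactant at its lowest located minimum at ωB97M-V/def2-TZVP//B3LYP-D3(BJ)/def2-SVP in the gas phase. With the Grimme treatment it gives a barrier that comes to 8.2 kcal/mol in free energy (low modes after Grimme, 1 M) above the reactant at its lowest located minimum at ωB97M-V/def2-TZVP//B3LYP-D3(BJ)/def2-SVP in the gas phase.

What about the zero? One molecule reacts here, so there are no two partners to count from. The path still has its own starting minimum. That count lands on a barrier that comes to 10.3 kcal/mol in electronic energy above the minimum at the reactant end of the path at ωB97M-V/def2-TZVP//B3LYP-D3(BJ)/def2-SVP in the gas phase.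

Last, where the step leads. The path has a reaction energy of -34.1 kcal/mol in electronic energy between the minima at the two ends of the path at ωB97M-V/def2-TZVP//B3LYP-D3(BJ)/def2-SVP in the gas phase. The geometry level has a reaction energy of -32.4 kcal/mol in electronic energy between the minima at the two ends of the path at B3LYP-D3(BJ)/def2-SVP in the gas phase. The products have a reaction energy of -33.1 kcal/mol in electronic energy between the separate, relaxed molecules of the two sides at ωB97M-V/def2-TZVP//B3LYP-D3(BJ)/def2-SVP in the gas phase. The blind forecast of -45.0 kcal/mol for the reaction energy in electronic energy between the separate, relaxed molecules of the two sides at ωB97M-V/def2-TZVP//B3LYP-D3(BJ)/def2-SVP in the gas phase came out 11.9 kcal/mol too low.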